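Study notes, one step. Groups on the reacting atoms, read off the drawing: `CC(=O)[N-:7]/[N+:2](C)=[N:1]/C.C1CC1[C:9]#[CH:3]>>CC(=O)[N:7]1[N:2](C)[N:1](C)[CH:3]=[C:9]1C1CC1`. N7 carries an acetyl group and the drawn minus charge. The central N2 carries a methyl group and the drawn plus charge, and N1 carries a methyl group of its own. On the triple bond, C9 bears a cyclopropyl group and C3 bears only a hydrogen. Partner A is `C/[N:1]=[N+:2](\C)[N-:7]C(C)=O`, which bears N1, N2 and N7, and partner B is `[CH:3]#[C:9]C1CC1`, which bears C3 and C9. The step drawn here, read from left to right, is a 1,3-dipolar cycloaddition of an azimine to an alkyne.

What has to happen: two bonds form, N1-C3 and N7-C9, and the product has a ring of five atoms. In the drawing N1-N2 drops to a single bond and C3-C9 drops to a double bond.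

What should the structures lead one to think? The forecaster reasoned that the acetyl group draws the negative charge of N7 into the carbonyl. It thought that this should make N7 the poorer nucleophile. N1 would then be the nucleophilic end, with its lone pair fully available. The forecaster argued that the open, unsubstituted C3 should be the natural site of attack. It also thought that the cyclopropyl group should shield C9 and help it tolerate positive character. The forecaster concluded that N1-C3 should therefore be further along than N7-C9 at the transition state. It expected N1-C3 to be the shorter of the two forming bonds there. For the barrier, the forecaster judged the azimine to be a reactive dipole. It reasoned that the weakly donating alkyne substituent and the acetyl group should damp that reactivity.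

How long are the two forming bonds at the saddle point? The optimised structure has 2.07 Å for N1-C3 and 2.31 Å for N7-C9 at the transition state. The forecast of 2.18 Å for N1-C3 was 0.11 Å too long, which counts as a hit. The forecast of 2.42 Å for N7-C9 was 0.11 Å too long, which counts as a hit.

How far has each bond come? Convention for these notes: the bond orders are of Wiberg's kind, in the IAO basis and the charges are IAO charges, at B3LYP-D3(BJ)/def2-SVP. The calculation finds a bond order of 0.37 for N1-C3 at the transition state and a bond order of 0.24 for N7-C9. N1-C3 has made 33% of its change in bond order, and N7-C9 has made 25% of its change in bond order. The blind forecast that N1-C3 would be further along than N7-C9 at the transition state has the numbers leaning in its favour: they put N1-C3 ahead, though not by enough on every measure for a firm call. Among the bonds already drawn in the reactants, the same structure has a bond order of 1.32 for N1-N2 at the transition state and a bond order of 2.45 for C3-C9.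

Where does the saddle point lie between the two ends? On average the two forming bonds stand at 29% of their change in bond order, and the transition state is early. Along the path the bonds change in one stage.

Now the energies. Energies are given in free energy (harmonic, 1 atm) at ωB97M-V/def2-TZVP//B3LYP-D3(BJ)/def2-SVP in the gas phase, unless something else is named, and a barrier is counted from the complex of the two partners.

What does it cost to bend each partner into shape? The electronic distortion energy of partner B at B3LYP-D3(BJ)/def2-SVP in the gas phase, 9.2 kcal/mol, is smaller than that of partner A, 11.8 kcal/mol. Setting that cost against the attraction between the bent partners: the 11.8 kcal/mol of electronic energy to distort partner A, the 9.2 kcal/mol of electronic energy to distort partner B and the electronic interaction energy of -15.7 kcal/mol between them add up to the barrier of 5.3 kcal/mol in electronic energy above the separated molecules at B3LYP-D3(BJ)/def2-SVP in the gas phase.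

How high is the climb that counts for the step? The calculation arrives at a barrier of 21.5 kcal/mol in free energy (harmonic, 1 atm) above the complex of the two partners at ωB97M-V/def2-TZVP//B3LYP-D3(BJ)/def2-SVP in the gas phase. The blind forecast of 20.0 kcal/mol for the barrier in free energy (harmonic, 1 atm) above the complex of the two partners at ωB97M-V/def2-TZVP//B3LYP-D3(BJ)/def2-SVP in the gas phase was 1.5 kcal/mol too low, which counts as a hit.

Where does the step end? The path closes with a reaction energy of -44.1 kcal/mol in free energy (harmonic, 1 atm) between the minima at the two ends of the path at ωB97M-V/def2-TZVP//B3LYP-D3(BJ)/def2-SVP in the gas phase.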